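`C[Si](C)(C)C[N+:1]([BH3-:5])=[CH2:3]>>C[Si](C)(C)C[N:1]([BH2:5])[CH3:3]`

`COc1ccc([N+:1]([BH3-:5])=[CH2:3])cc1>>COc1ccc([N:1]([BH2:5])[CH3:3])cc1`

The pair shown is made of two reactions of a single class: from left to right as drawn, a hydride shift from boron to carbon in the Lewis adduct of a borane and an imine each time.

The single change between the two drawings is the group on N1: the (trimethylsilyl)methyl member carries a (trimethylsilyl)methyl group there, and the 4-methoxyphenyl member carries a 4-methoxyphenyl group. On the left-hand side of each reaction stands the adduct. N1 is double-bonded to the methylene carbon C3 and single-bonded to the boron B5, which holds three hydrogens, H5 among them. N1 carries a formal plus charge and B5 a formal minus charge. On the right-hand side stands a neutral molecule: B5 holds two hydrogens, C3 is a methyl carbon, and both formal charges are gone. The right-hand side has the new bond H5-C3, B5-H5 is lost, and C3-N1 drops to a single bond. All of this is the same in both members. The changed group stands on N1 on both sides of each reaction, on an atom whose bonds change. In the (trimethylsilyl)methyl member, a methylene carbon links N1 to a silicon bearing three methyl groups. In the 4-methoxyphenyl member, a ring carbon is bonded directly to N1, and the methoxy group stands on the opposite ring carbon, para to N1.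

Neither the kind of energy nor the level changes: each number is an electronic reaction energy at B3LYP-D3(BJ)/def2-SVP; reaction energies are ranked with their signs, the more negative being the lower, and not ranked at 1.0 kcal/mol or less apart; in the solvent model no structure is relaxed again: reactants and products stand as optimised in the gas phase; one definition serves both members: right-hand side less left-hand side, taken between the reactant and the product, each at its lowest located minimum.

The reaction energies in the gas phase are -26.4 kcal/mol (the (trimethylsilyl)methyl member) and -30.4 kcal/mol (the 4-methoxyphenyl member); the 4-methoxyphenyl member's reaction energy is the lower of the two, by 4.0 kcal/mol.

The (trimethylsilyl)methyl member has a reaction energy of -20.6 kcal/mol in a conductor-like polarizable continuum model of acetonitrile, the 4-methoxyphenyl member one of -24.4 kcal/mol: a difference of 3.8 kcal/mol, and the 4-methoxyphenyl member lies lower.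

Subtracting the (trimethylsilyl)methyl member's reaction energy from the 4-methoxyphenyl member's gives the energy of a formal exchange: the 4-methoxyphenyl member's reaction forwards, the (trimethylsilyl)methyl member's backwards.

The step from the gas phase to the conductor-like model of acetonitrile changes the reaction energy of the (trimethylsilyl)methyl member by +5.8 kcal/mol and that of the 4-methoxyphenyl member by +6.0 kcal/mol; with its sign, the difference is -4.0 kcal/mol before and -3.8 kcal/mol after the change, 0.2 kcal/mol apart.

Within the class (115 counted pairs from 80 reactions), a pair's difference changes by a median of 0.6 kcal/mol, against 5.5 kcal/mol for a reaction energy alone, both as sizes; in eight pairs out of ten the change is 1.0 kcal/mol or less; a lower member can be named in the gas phase in 79 pairs: in the conductor-like model of acetonitrile the same member is lower in 69, the other in none, and the call is too close in 10; this pair was itself counted.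

Looking ahead to the next pair of this class, the difference in the conductor-like model of acetonitrile can be put equal to the one in the gas phase, a rule that is off by 1.0 kcal/mol or less eight times out of ten; in 69 of the 79 ranked pairs the lower member stays the same; the 0.6 kcal/mol of a difference compares with 5.5 kcal/mol for a reaction energy on its own: at least double; agreement between the two settings is counted; the accuracy of the continuum model is a separate matter.

This pair's own difference changes by 0.2 kcal/mol between the two settings, within the rule's 1.0 kcal/mol; and the 4-methoxyphenyl member keeps the lower reaction energy from the gas phase to the conductor-like model of acetonitrile.

How often such an estimate holds was counted on some computed cases of the class; for further cases it may hold less often.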